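Notes on this pair, for later. The diene is `COC(=O)[C:5]1=[CH:4][CH:8]=[CH:6]C1`: a five-membered ring with the ester group on C5, and C5 and C6 are the two ends of the diene. The partner is an aldehyde, `C[CH:7]=[O:3]` in the methyl member and `[O:3]=[CH:7]C(F)(F)F` in the trifluoromethyl member. C5-C7 forms and C6-O3 forms, in the same step. One thing changes: the group on C7, the carbonyl carbon. That group sits directly on an atom that gains a bond, and O3, the other carbonyl atom, is one atom further along.

From the structures one would expect the methyl group to raise the empty orbital of the carbonyl and leave C7 less electrophilic. The forecaster reasoned that the trifluoromethyl group would lower that orbital sharply and make C7 much more electrophilic. The forecaster judged that the aldehyde side would control the comparison. It expected the trifluoromethyl member to have the clearly lower barrier, and it guessed a size for the gap between the two barriers.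

Unless something else is named, an energy here is an electronic energy at ωB97M-V/def2-TZVP on geometries from B3LYP-D3(BJ)/def2-SVP in the gas phase, and a barrier is counted from the separated molecules. Each member's transition state is the exo one; the endo paths are not compared here. The blind forecast that the trifluoromethyl member would have the lower barrier holds: the barrier in electronic energy above the separated molecules at ωB97M-V/def2-TZVP//B3LYP-D3(BJ)/def2-SVP in the gas phase for the trifluoromethyl member, 14.4 kcal/mol, is lower than that for the methyl member, 22.1 kcal/mol. On the size of the gap, the blind forecast of 5.0 kcal/mol for the gap by which the trifluoromethyl member would lie below the other, both barriers taken in electronic energy above the separated molecules at ωB97M-V/def2-TZVP//B3LYP-D3(BJ)/def2-SVP in the gas phase, came out 2.7 kcal/mol too small. Going from the methyl group to the trifluoromethyl group on C7, the barrier in electronic energy above the separated molecules at ωB97M-V/def2-TZVP//B3LYP-D3(BJ)/def2-SVP in the gas phase of the trifluoromethyl member lies 7.7 kcal/mol below that of the methyl member.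

What do the two saddle points look like? The bond orders are of Wiberg's kind, in the IAO basis and the charges are IAO charges, at B3LYP-D3(BJ)/def2-SVP. Start at C7, the atom that carries the group we changed. The charge on C7 at the transition state of the methyl member, 0.17 e, is more positive than that at the transition state of the trifluoromethyl member, 0.10 e. Then the two new bonds, C5-C7 and C6-O3. At the transition state of the methyl member, C5-C7 and C6-O3 are about equally far along. How evenly do the two bonds change across the pair? In the calculation, the synchronicity at the transition state of the trifluoromethyl member, 0.86, is smaller than that at the transition state of the methyl member, 0.96. The calculation finds that the two members are about the same in the mean share of their change in bond order that the two forming bonds have made, the charge on C5, the charge on C6 and the charge on O3, all at the transition state. As for the place of the saddle point along the path, the transition state is central in both members.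

Where does each step end? On the product side, the reaction energy in electronic energy between the separate, relaxed molecules of the two sides at ωB97M-V/def2-TZVP//B3LYP-D3(BJ)/def2-SVP in the gas phase for the methyl member, -7.9 kcal/mol, is higher than that for the trifluoromethyl member, -16.3 kcal/mol. One more look at the barriers, now with the method behind the geometries. Computed that way, the barrier in electronic energy above the separated molecules at B3LYP-D3(BJ)/def2-SVP in the gas phase for the trifluoromethyl member, 10.0 kcal/mol, is lower than that for the methyl member, 19.3 kcal/mol.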